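The forecaster's first thought on seeing the structures was to ask which of the two molecules should supply the electrons. The step as drawn is `C[Si](C)(C)C[N:3]=[N+:9]=[N-:7].O=C[CH:8]=[CH2:5]>>C[Si](C)(C)C[N:3]1[N:9]=[N:7][CH2:5][C@@H:8]1C=O`. As drawn, from left to right, this step is a 1,3-dipolar cycloaddition of an azide to an alkene. Partner A is `C[Si](C)(C)C[N:3]=[N+:9]=[N-:7]`, which bears N3, N7 and N9, and partner B is `[CH2:5]=[CH:8]C=O`, which bears C5 and C8.

The forecaster reasoned that the silylmethyl arm on N3 was a weak donor. It reasoned that the azide would then be the electron-rich component, and mistakenly put the largest lobe of the azide's filled orbital on N7, when that lobe in fact lies on the substituted nitrogen, N3. The forecaster judged that the aldehyde was a strong acceptor, and that it polarized the empty orbital of the alkene toward C5. On that mistaken picture of the azide, the main frontier interaction should then join N7 to C5, and N3-C8 should trail it. What would that mean for the geometry? The forecaster concluded that the saddle point would show N7-C5 clearly shorter than N3-C8, with a length guessed for each.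

The next question a sceptic would put is what the climb should cost. The forecaster thought that the substituent would not distort the azide much. It reasoned that the acceptor would narrow the orbital gap. The s-trans aldehyde was thought to be the relaxed conformer. From these points the forecaster inferred a figure for the barrier above the complex of the two partners. And where on the path should the saddle point stand? The forecaster reasoned that the strong release of energy should pull it toward the reactants, and that the ring ends would already stand at bonding distances. The forecaster concluded that the transition state would be central.

Each of these claims needs its own test, and the geometry comes before the energy. What does a finished bond look like here? The closed ring supplies the yardstick, with N7-C5 measuring 1.48 Å at the product end of the path and N3-C8 measuring 1.47 Å. In the optimised saddle point one finds N7-C5 measuring 2.04 Å at the transition state, and the forecast of 2.15 Å for N7-C5 proved 0.11 Å too long, which counts as a hit. The other new bond needs the same check. The calculation has N3-C8 measuring 2.14 Å, and the forecast of 2.35 Å for N3-C8 proved 0.21 Å too long.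

A length alone leaves open how much bond stands at that distance, so a second measure is needed. By bond order is meant the Wiberg bond order in the IAO basis, by charge the IAO charge, at B3LYP-D3(BJ)/def2-SVP. The saddle point carries an N3-C8 bond order of 0.31 at the transition state and an N7-C5 bond order of 0.43. What remains of the old bonds of the azide and the alkene? Here the calculation has an N3-N9 bond order of 1.48, an N9-N7 bond order of 2.01 and a C8-C5 bond order of 1.46. How much of the road to the finished ring does that amount to? N3-C8 has covered 32% of the way to its product bond order, and N7-C5 has covered 43% of the way to its product bond order. The two new bonds show a synchronicity of 0.85 at the transition state. On average the two forming bonds stand at 37% of their change in bond order at the transition state. The blind forecast that the transition state would be central does not hold: the saddle point is early. Along the path the bonds change in one stage.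

Has charge moved on the atoms that join? At the nitrogen terminus the calculation places -0.23 e on N7 at the reactant end of the path beside -0.19 e on N7 at the transition state. At the methylene carbon it places -0.23 e on C5 at the reactant end of the path beside -0.26 e on C5 at the transition state.

Only now can the energy be asked about. The level is ωB97M-V/def2-TZVP//B3LYP-D3(BJ)/def2-SVP in the gas phase, the energies are given in electronic energy and a barrier is counted from the complex of the two partners, unless something else is named. What does it take to bend the two molecules into this geometry? The electronic distortion energy of partner B at B3LYP-D3(BJ)/def2-SVP in the gas phase, 6.9 kcal/mol, is smaller than that of partner A, 23.5 kcal/mol. Against that cost stands an electronic interaction energy of -21.3 kcal/mol between the two distorted partners at the transition state at B3LYP-D3(BJ)/def2-SVP in the gas phase. What separates the two ends of the path? Between them lies a -26.3 kcal/mol reaction energy between the minima at the two ends of the path, in electronic energy at ωB97M-V/def2-TZVP//B3LYP-D3(BJ)/def2-SVP in the gas phase. How high is the saddle point itself, and how much does the answer hang on the method? One set of structures, the saddle point and the minima on both sides as optimised at B3LYP-D3(BJ)/def2-SVP, gives a barrier in electronic energy above the complex of the two partners in the gas phase of 16.3 kcal/mol at B3LYP-D3(BJ)/def2-SVP, 18.7 kcal/mol at M06-2X/6-31G(d), 21.8 kcal/mol at M06-2X/def2-TZVP, 21.5 kcal/mol at ωB97X-D/def2-TZVP and 20.1 kcal/mol at ωB97M-V/def2-TZVP. The blind forecast of 18.5 kcal/mol for the barrier in electronic energy above the complex of the two partners at ωB97M-V/def2-TZVP//B3LYP-D3(BJ)/def2-SVP in the gas phase proved 1.6 kcal/mol too low, which counts as a hit.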